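Study notes, one step, starting from the drawing. The reactant `C[C:9](C[CH2:8][C:2](C)(O)[NH2:1])=[O:6]` has a methyl, a hydroxyl and an amino group on C2, and N1 of that amino group carries H1. C2 is also bonded to the methylene carbon C8. One unlabelled methylene further along stands C9, a ketone carbon with a methyl group and the carbonyl oxygen O6. The products as drawn are `[H]/[N:1]=[C:2](\C)O` and `C[C:9]1([OH:6])C[CH2:8]1`. The steps classed with this one are steps that start from one molecule, taken from a public data set and computed anew; they share one pattern of bonds with it: a carbon-carbon bond forms, a hydrogen-oxygen bond forms, a carbon-carbon bond breaks, a hydrogen-nitrogen bond breaks, a carbon-nitrogen single bond becomes a double bond and a carbon-oxygen double bond becomes a single bond. The class takes in which changing bonds share an atom and leaves out all else in a structure; in size the members go up to 10 non-hydrogen atoms. One molecule goes in and two come out. C2-C8 breaks, and this is the bond that divides the chain into the two products. C8-C9 forms, joining the methylene carbon to the ketone carbon. N1-H1 breaks and O6-H1 forms, which hands H1 from nitrogen to oxygen. C2-N1 rises to a double bond and C9-O6 drops to a single bond. At the saddle point N1, H1, O6, C9, C8 and C2 form a ring of six atoms. New in the larger product is a three-membered carbon ring of C8, C9 and the unlabelled methylene, with C9 now bearing a hydroxyl group and its methyl group. In the smaller product, C2 bears its methyl and hydroxyl groups and N1 bears one hydrogen. Gas phase, electronic energies, barriers from the minimum at the reactant end of the path; the geometries come from B3LYP-D3(BJ)/def2-SVP. Between B3LYP/def2-SVP and B3LYP-D3(BJ)/def2-SVP this step's barrier moves by +0.4 kcal/mol: from 67.3 kcal/mol to 67.7 kcal/mol. Over 60 steps of the class, computed alike, that change has a median of -0.8 kcal/mol; its middle eight tenths run from -2.0 kcal/mol to +0.3 kcal/mol: this step lies over the upper end of that span. The class's median move, -0.8 kcal/mol, is smaller than the allowance, so it is the allowance that counts; for a next step computed alike expect the barrier at B3LYP-D3(BJ)/def2-SVP within 1.2 kcal/mol of its barrier at B3LYP/def2-SVP plus the class's median: eight of ten or more of the counted steps lay inside. With nothing added this step's barrier at B3LYP/def2-SVP lies 0.4 kcal/mol from the one at B3LYP-D3(BJ)/def2-SVP; the class's median brings it to 66.5 kcal/mol, which is 1.2 kcal/mol off: within the allowance; on this step the median added makes the miss larger, not smaller; the allowance is the greater distance from the median to an end of the span, so a step past the end nearer the median may still lie within it. The 60 steps counted include this step. B3LYP-D3(BJ)/def2-SVP puts this step's barrier too low: on the same geometries ωB97M-V/def2-TZVP gives 75.4 kcal/mol.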